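`C[C:4]#[N+:9][CH2-:2].C1CO[CH:7]=[CH:1]C1>>C[C:4]1=[N:9][CH2:2][C@@H:7]2OCCC[C@H:1]12`

`[CH:4]#[N+:9][CH2-:2].C1CO[CH:7]=[CH:1]C1>>C1CO[C@H:7]2[CH2:2][N:9]=[CH:4][C@H:1]2C1`

Read from left to right, both reactions drawn here are of one class: each is a 1,3-dipolar cycloaddition of a nitrile ylide to an alkene.

In the methyl member and the hydrogen member alike, the alkene partner is one and the same molecule: a six-membered ring of five carbon atoms and one oxygen atom, with one carbon-carbon double bond. That double bond joins C1 and C7, and C7 carries the ring oxygen. The other partner in each member is the nitrile ylide, a chain of three atoms: C2, a methylene end with a formal negative charge; N9, with a formal positive charge; and C4, joined to N9 by a triple bond. Two bonds form in each reaction, C4-C1 and C2-C7. C1-C7 drops to a single bond, the carbon-nitrogen triple bond of the ylide appears as a double bond in the product, and no bond is drawn as breaking. The one group that changes stands directly on C4, an atom that forms a new bond: a methyl group in the methyl member, a hydrogen atom in the hydrogen member. Each product is a fused bicycle, in which a new five-membered ring holding one nitrogen atom shares a bond with the oxygen ring. The shared bond is C1-C7, and C4 keeps its group in the product.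

Both members' barriers are counted from the separated molecules; both media use one set of geometries, optimised in the gas phase; all barriers here are electronic energies from one level, B3LYP-D3(BJ)/def2-SVP; at 1.0 kcal/mol or less a gap counts as too close to call. In the gas phase one finds a barrier of 9.8 kcal/mol for the methyl member and of 11.3 kcal/mol for the hydrogen member; between the two lies a gap of 1.5 kcal/mol, the methyl member being the lower. The barriers in a conductor-like polarizable continuum model of acetonitrile are 11.5 kcal/mol for the methyl member and 13.8 kcal/mol for the hydrogen member: the methyl member has the lower barrier, by 2.3 kcal/mol. With the change of medium the methyl member's barrier moves by +1.7 kcal/mol and the hydrogen member's by +2.5 kcal/mol; the gap between the two, counted as the hydrogen member's barrier less the methyl member's, changes from +1.5 kcal/mol to +2.3 kcal/mol, by 0.8 kcal/mol. Across 128 counted pairs of 130 reactions in this class, by size, the median move is 2.0 kcal/mol for a barrier and 0.5 kcal/mol for a gap, and eight gaps of ten move by 1.0 kcal/mol or less; of the 94 pairs whose gap is called in the gas phase, the order in the conductor-like model of acetonitrile is the same in 87, the reverse in none and too close to call in 7; this pair is one of those counted. With a further pair of the class in view, the gap in the conductor-like model of acetonitrile is usually found within 1.0 kcal/mol of the gap in the gas phase; a barrier by itself moves by 2.0 kcal/mol in the median, at least twice as far as a gap (0.5 kcal/mol); the 1.0 kcal/mol comes from the spread of the gaps' moves and says nothing of the error of the continuum model. Worked on this pair: a move of 0.8 kcal/mol, within the allowance of 1.0 kcal/mol; the order of the two holds, with the methyl member the lower in the gas phase as in the conductor-like model of acetonitrile.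

How often such an estimate holds was counted on some computed cases of the class; for further cases it may hold less often.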